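On the left of `N#Cc1ccc(/[N:2]=[CH:3]/[O:4][c:9]2ccccc2)cc1>>N#Cc1ccc([N:2]([CH:3]=[O:4])[c:9]2ccccc2)cc1`, N2 carries a para-cyanophenyl ring and O4 carries an unsubstituted phenyl ring through its ring carbon C9. As drawn, from left to right, this step is a Chapman rearrangement. The reactant is an imidate of formic acid: C3 carries one hydrogen, a double bond to N2 and a single bond to O4. C9 bears no hydrogen, and each of its two ring neighbours is a carbon with one hydrogen and no substituent. In the reactant, C9 and N2 are linked through O4 and C3, a chain of three bonds. N2 has two bonded neighbours there: C3 and the ring carbon of the cyanophenyl group, with the cyano group para to N2. C9 passes from O4 to N2: the C9-N2 bond forms and the C9-O4 bond breaks. C3-N2 drops to a single bond, and O4-C3 rises to a double bond. The product is a formamide and an isomer of the reactant. Its N2 carries three groups: the para-cyanophenyl ring, the phenyl ring through C9, and the formyl group, in which C3 bears O4 as the carbonyl oxygen. The barriers told here are electronic energies, all at B3LYP-D3(BJ)/def2-SVP; the zero of every barrier is the reactant at its lowest located minimum; a solvent model enters by single points alone, on the geometries optimised in the gas phase. The barrier of this step is 45.0 kcal/mol in the gas phase, 43.7 kcal/mol in a conductor-like polarizable continuum model of acetonitrile, a shift of -1.3 kcal/mol with the change of medium. Looking at all 151 counted steps of this class, the shift of the barrier has -2.1 kcal/mol as its median and -3.5 kcal/mol to -1.1 kcal/mol as the span of eight in ten; this step is one of the counted; it lies within that span. With a further step of the class in view, take 2.1 kcal/mol off the value in the gas phase, and the result estimates that step's barrier in the conductor-like model of acetonitrile, in most cases within 1.4 kcal/mol (so far does the span reach from its median); the margin tells how well the one medium's barrier can stand in for the other's, nothing on the continuum model's accuracy; more than half of the median shift is margin here (1.4 kcal/mol of 2.1 kcal/mol): the direction carries to a further step, the size much less so. Worked through for this step, 45.0 kcal/mol less 2.1 kcal/mol equals 42.9 kcal/mol; the calculation in the conductor-like model of acetonitrile gives 43.7 kcal/mol; the gap, 0.8 kcal/mol, lies inside the margin; without the 2.1 kcal/mol of the rule the gap is 1.3 kcal/mol.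

How often such an estimate holds was counted on some computed cases of the class; for further cases it may hold less often.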